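The five-membered ring of `C[C:9]1=[C:3](C(F)(F)F)[CH2:5]C[CH2:4]1` holds one double bond, between C9 and C3. C3 bears the trifluoromethyl group and C9 bears a methyl group. The two carbons that give up hydrogen are ring methylene carbons: C5 stands next to C3, the carbon with the trifluoromethyl group, and C4 stands next to C9, the carbon with the methyl group. A third ring methylene lies between C5 and C4.

Drawn whole, with labels on the reacting atoms, the step is `C[C:9]1=[C:3](C(F)(F)F)[CH2:5]C[CH2:4]1>>C[C:9]1=[CH:4]C[CH:5]=[C:3]1C(F)(F)F.[H][H]`. The step drawn here, read from left to right, is a loss of dihydrogen from a five-membered ring (a 1,4-elimination across the ring). Two bonds break, H5-C5 and C4-H4, and one forms, H5-H4. In the drawn ring product, C5-C3 and C9-C4 are double bonds, and C3-C9 drops to a single bond.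

The saddle point and the minima on both sides were optimised at B3LYP-D3(BJ)/def2-SVP, and each other level named below is a single point on those structures. What barrier does the optimising level give? What do the other levels give for this one saddle point, and how far apart do their numbers lie? The level is B3LYP-D3(BJ)/def2-SVP in the gas phase, the energies are given in electronic energy and a barrier is counted from the reactant at its lowest located minimum, unless something else is named.

For the optimised structures the calculation arrives at a barrier that comes to 61.4 kcal/mol in electronic energy above the reactant at its lowest located minimum at B3LYP-D3(BJ)/def2-SVP in the gas phase. A first single point yields a barrier that comes to 63.6 kcal/mol in electronic energy above the reactant at its lowest located minimum at B3LYP/def2-SVP//B3LYP-D3(BJ)/def2-SVP in the gas phase. A second, with the same basis set, yields a barrier that comes to 61.9 kcal/mol in electronic energy above the reactant at its lowest located minimum at PBE0-D3(BJ)/def2-SVP//B3LYP-D3(BJ)/def2-SVP in the gas phase. Moving to another basis set, one single point provides a barrier that comes to 66.5 kcal/mol in electronic energy above the reactant at its lowest located minimum at M06-2X/6-311+G(d,p)//B3LYP-D3(BJ)/def2-SVP in the gas phase. The remaining single point, with that basis set too, provides a barrier that comes to 67.0 kcal/mol in electronic energy above the reactant at its lowest located minimum at ωB97X-D/6-311+G(d,p)//B3LYP-D3(BJ)/def2-SVP in the gas phase.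

Now the two ends of the step. The relaxed molecules carry a 32.4 kcal/mol reaction energy in electronic energy between the separate, relaxed molecules of the two sides at B3LYP-D3(BJ)/def2-SVP in the gas phase. Beside it stands a 31.1 kcal/mol reaction energy in electronic energy between the separate, relaxed molecules of the two sides at B3LYP/def2-SVP//B3LYP-D3(BJ)/def2-SVP in the gas phase. The next single point yields a 36.7 kcal/mol reaction energy in electronic energy between the separate, relaxed molecules of the two sides at PBE0-D3(BJ)/def2-SVP//B3LYP-D3(BJ)/def2-SVP in the gas phase. With the other basis set come a 32.6 kcal/mol reaction energy in electronic energy between the separate, relaxed molecules of the two sides at M06-2X/6-311+G(d,p)//B3LYP-D3(BJ)/def2-SVP in the gas phase and then a 34.5 kcal/mol reaction energy in electronic energy between the separate, relaxed molecules of the two sides at ωB97X-D/6-311+G(d,p)//B3LYP-D3(BJ)/def2-SVP in the gas phase.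

That leaves the differences between the barriers, taken in the same order. With B3LYP-D3(BJ)/def2-SVP as the reference, B3LYP/def2-SVP//B3LYP-D3(BJ)/def2-SVP gives a barrier, counted from the reactant at its lowest located minimum, that is 2.2 kcal/mol higher, in electronic energy in the gas phase. For the second single point, with B3LYP-D3(BJ)/def2-SVP as the reference, PBE0-D3(BJ)/def2-SVP//B3LYP-D3(BJ)/def2-SVP moves the barrier, counted from the reactant at its lowest located minimum, by no more than 0.5 kcal/mol, in electronic energy in the gas phase: the two values count as about the same. Turning to the other basis set, with B3LYP-D3(BJ)/def2-SVP as the reference, M06-2X/6-311+G(d,p)//B3LYP-D3(BJ)/def2-SVP gives a barrier, counted from the reactant at its lowest located minimum, that is 5.1 kcal/mol higher, in electronic energy in the gas phase. Finally, with B3LYP-D3(BJ)/def2-SVP as the reference, ωB97X-D/6-311+G(d,p)//B3LYP-D3(BJ)/def2-SVP gives a barrier, counted from the reactant at its lowest located minimum, that is 5.6 kcal/mol higher, in electronic energy in the gas phase.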